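`[CH:5]#[N+:2][CH2-:7].FC(F)(F)c1ccc([C:6]#[CH:1])cc1>>FC(F)(F)c1ccc([C:6]2=[CH:1][CH:5]=[N:2][CH2:7]2)cc1`

`[CH:5]#[N+:2][CH2-:7].C[Si](C)(C)[C:6]#[CH:1]>>C[Si](C)(C)[C:6]1=[CH:1][CH:5]=[N:2][CH2:7]1`

The two reactions shown share their class: either one, taken from left to right as drawn, is a 1,3-dipolar cycloaddition of a nitrile ylide to an alkyne.

The single change between the two structures is the group on C6: a 4-(trifluoromethyl)phenyl group in the 4-(trifluoromethyl)phenyl member, a trimethylsilyl group in the trimethylsilyl member. The left-hand side of each reaction holds two separate molecules. One is common to both members: a chain of three atoms, C5, N2 and C7, with a formal positive charge on N2, a formal negative charge on C7 and a triple bond at the C5 end. The other is a terminal alkyne, in which C6 is triply bonded to C1 and C1 carries a hydrogen. The right-hand side of each reaction holds one molecule, with a ring of five atoms and no formal charges. Its ring atoms in sequence are C6, C1, C5, N2 and C7, with C7 bonded to C6. The new bonds on that side are C5-C1 and C7-C6, and no bond is gone. C1-C6 is drawn there as a double bond, and the triple bond at the C5 end of the chain is drawn there as a double bond. The changed group stands on C6 on both sides of each reaction, and so on an atom whose bonds change. Next to C6 lies a carbon of the phenyl ring in the 4-(trifluoromethyl)phenyl member and the silicon atom in the trimethylsilyl member. The trifluoromethyl group is further off, at the para position of that ring.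

Neither the kind of energy nor the level changes: each number is an electronic reaction energy at B3LYP-D3(BJ)/def2-SVP; which member has the lower, that is the more negative, reaction energy is said only for differences above 1.0 kcal/mol; the four numbers rest on the structures optimised in the gas phase; a reaction energy is, for both members, the difference between the separate, relaxed molecules of the two sides, left-hand side subtracted from right-hand side.

The 4-(trifluoromethyl)phenyl member has a reaction energy of -93.6 kcal/mol in the gas phase, the trimethylsilyl member one of -87.0 kcal/mol, so that the 4-(trifluoromethyl)phenyl member lies 6.6 kcal/mol lower.

The reaction energies in a conductor-like polarizable continuum model of acetonitrile are -93.3 kcal/mol (the 4-(trifluoromethyl)phenyl member) and -85.6 kcal/mol (the trimethylsilyl member), so that the 4-(trifluoromethyl)phenyl member lies 7.7 kcal/mol lower.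

Subtracting the 4-(trifluoromethyl)phenyl member's reaction energy from the trimethylsilyl member's gives the energy of a formal exchange: the trimethylsilyl member's reaction forwards, the 4-(trifluoromethyl)phenyl member's backwards.

The 4-(trifluoromethyl)phenyl member's reaction energy shifts by +0.3 kcal/mol between the gas phase and the conductor-like model of acetonitrile; the trimethylsilyl member's shifts by +1.4 kcal/mol; the difference was +6.6 kcal/mol and becomes +7.7 kcal/mol: a change of 1.1 kcal/mol.

For 175 pairs from 187 reactions of the class, the median sizes are 1.0 kcal/mol for the shift of a reaction energy and 0.3 kcal/mol for the change of a difference; in eight pairs out of ten the change stays at 0.6 kcal/mol or less; for the 99 pairs that can be ranked in the gas phase, the ranking in the conductor-like model of acetonitrile is the same in 87, reversed in none and too close to call in 12; that count includes this pair.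

For a pair of the class that was not counted, no correction is applied: the difference in the gas phase is taken over in the conductor-like model of acetonitrile, and eight times out of ten that misses by 0.6 kcal/mol or less; of the 99 ranked pairs the ranking survives in 87; the 0.3 kcal/mol of a difference compares with 1.0 kcal/mol for a reaction energy on its own: at least double; the 0.6 kcal/mol reflects how the differences scatter, not how accurate the continuum model is.

In this pair the difference changes by 1.1 kcal/mol, outside the rule's 0.6 kcal/mol; the 4-(trifluoromethyl)phenyl member stays the lower member, in the gas phase and in the conductor-like model of acetonitrile.

How often such an estimate holds was counted on some computed cases of the class; for further cases it may hold less often.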